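Which bonds have to be made and which broken in `[CH:3]#[N+:4][NH-:7].COC[C:2](C(=O)OC)=[O:6]>>COC[C@:2]1(C(=O)OC)[NH:7][N:4]=[CH:3][O:6]1`?

As drawn, from left to right, this step is a 1,3-dipolar cycloaddition of a nitrile imine to a carbonyl group.

Two bonds have to be made: C3-O6 joins the end carbon of the nitrile imine to the carbonyl oxygen of its partner, and N7-C2 joins the end nitrogen to the carbonyl carbon. Nothing breaks outright in the drawing. C3-N4, a triple bond on the left, is a double bond on the right, and O6-C2 drops to a single bond.

The nitrile imine is a chain of three heavy atoms: C3 carries one hydrogen, N4 in the middle carries the formal positive charge, and N7 carries one hydrogen and the formal negative charge. Its partner is an open chain whose carbonyl carbon C2 bears two substituents, a methoxymethyl group and a methyl ester group. In the product both formal charges are gone, and a ring runs through C2, N7, N4, C3 and O6. C2 now holds O6, N7 and both of those substituents, and it is drawn as a stereocentre of one configuration.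

The level is B3LYP-D3(BJ)/def2-SVP throughout, and the kind of energy is electronic; the zero of every barrier is the separated molecules; a solvent model enters by single points alone, on the geometries optimised in the gas phase. The barrier of this step is 2.1 kcal/mol in the gas phase, 3.9 kcal/mol in a conductor-like polarizable continuum model of toluene; that makes a shift of +1.8 kcal/mol. Looking at all 54 counted steps of this class, the median shift of the barrier is +1.6 kcal/mol; eight of ten lie between +1.0 kcal/mol and +2.1 kcal/mol; this step, itself counted, lies within that span. Should a further step of the class come up, add 1.6 kcal/mol to its barrier in the gas phase to estimate the one in the conductor-like model of toluene, in most cases within 0.6 kcal/mol (so far does the span reach from its median); the margin tells how well the one medium's barrier can stand in for the other's, nothing on the continuum model's accuracy. On the present step 2.1 kcal/mol plus 1.6 kcal/mol comes out at 3.7 kcal/mol; the calculation in the conductor-like model of toluene gives 3.9 kcal/mol, a distance of 0.2 kcal/mol, inside the margin; with nothing added the gap would be 1.8 kcal/mol.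

How often such an estimate holds was counted on some computed cases of the class; for further cases it may hold less often.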